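The question is this: by what path do `C/[N+:9]([O-:3])=[N:8]/c1ccccc1` and `[CH:2]#[CH:6]` join to give `CN1OC=CN1c1ccccc1`, where on that path does the transition state lie, and how high is the barrier?

The bonds change in a ring of five atoms: O3, N9, N8, C2 and C6. Three of these atoms come from `C/[N+:9]([O-:3])=[N:8]/c1ccccc1`. There N9 carries the methyl group, the oxygen O3 and a formal positive charge, O3 carries a formal negative charge, and N9 is joined by a double bond to N8, which carries the phenyl ring. The other two ring atoms are the carbons of `[CH:2]#[CH:6]`, C2 and C6, joined by a triple bond and each carrying one hydrogen. The whole reaction, with these labels, is `C/[N+:9]([O-:3])=[N:8]/c1ccccc1.[CH:2]#[CH:6]>>C[N:9]1[O:3][CH:6]=[CH:2][N:8]1c1ccccc1`.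

Two bonds form to close the ring. N8-C2 joins the nitrogen that carries the phenyl ring to one carbon, and O3-C6 joins the oxygen to the other carbon. The drawn product `C[N:9]1[O:3][CH:6]=[CH:2][N:8]1c1ccccc1` shows what happens to the rest. N8-N9 drops to a single bond, and C2-C6 is a double bond in the product, where the starting molecule has a triple bond. The formal charges on N9 and O3 are gone from the drawing. The methyl group and the phenyl ring stay on their nitrogens, and each carbon keeps its hydrogen.

The structures leave several things open. Does the change come in one stage or in several? Where along the path does the transition state lie? Do N8-C2 and O3-C6 change together or one after the other? How high is the climb?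

Two conventions are needed to answer these. What follows is electronic energy at B3LYP-D3(BJ)/def2-SVP in the gas phase wherever nothing else is named, with each barrier counted from the complex of the two partners. By bond order is meant the Wiberg bond order in the IAO basis, by charge the IAO charge.

Along the path the bonds change in one stage. As for the position of the saddle point, the transition state lies at 45% of the stretch of the path in which the bonds change, and judged by how far the bond changes have come, the transition state is early. The things to look at in the molecule there are the two contacts across the ring: at 45% of the stretch of the path in which the bonds change the electronic energy at B3LYP-D3(BJ)/def2-SVP in the gas phase is 26.1 kcal/mol above the complex of the two partners, with N8-C2 at 2.13 Å (bond order 0.37), O3-C6 at 1.92 Å (0.43).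

The climb to the transition state comes out as a barrier of 26.1 kcal/mol in electronic energy above the complex of the two partners at B3LYP-D3(BJ)/def2-SVP in the gas phase. Beside it stands a barrier of 29.0 kcal/mol in electronic energy above the complex of the two partners at ωB97M-V/def2-TZVP//B3LYP-D3(BJ)/def2-SVP in the gas phase.

Which of the two new bonds has come further at the transition state? O3-C6 and N8-C2 are about equally far along at the transition state. A second measure is the place on the path where each new bond passes its midway mark. For the path as a whole, N8-C2 is half changed at 55% of the stretch of the path in which the bonds change, and O3-C6 is half changed at 52% of that stretch.

Toward the product end of the stretch, the same two contacts in the ring come into view again: at 96% of the stretch of the path in which the bonds change the electronic energy at B3LYP-D3(BJ)/def2-SVP in the gas phase is 17.1 kcal/mol below the complex of the two partners, with N8-C2 at 1.60 Å (bond order 0.91), O3-C6 at 1.42 Å (1.02).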